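Bonds to account for, by label, in `CCC[C@:1]12[CH:10]=[CH:4][C@H:8]([CH2:9][CH2:5]1)[C:2](C#N)=[C:7]2C#N>>CCC[c:1]1[cH:10][cH:4][cH:8][c:2](C#N)[c:7]1C#N.[CH2:9]=[CH2:5]`: C1-C5 and C8-C9 are the two that break, and the other seven labelled bonds change in order alone. The step drawn here, read from left to right, is a retro-Diels-Alder loss of an alkene from a bicyclooctadiene to an arene.

Note to self: get the skeleton straight from the labels. The reactant `CCC[C@:1]12[CH:10]=[CH:4][C@H:8]([CH2:9][CH2:5]1)[C:2](C#N)=[C:7]2C#N` has two bridgehead carbons, C1 and C8, joined by three two-carbon bridges. C1 is bonded to C10, C7 and C5; C8 is bonded to C4, C2 and C9. One bridge is the C10-C4 double bond, with a hydrogen on each carbon. Another is the C7-C2 double bond, with a cyano group on each carbon. The third is the saturated C5-C9 link, two methylene groups. The bridgeheads differ: C1 bears a propyl group and has no hydrogen, while C8 bears a hydrogen. The two unsaturated bridges and the bridgeheads make up a six-membered ring of C1, C10, C4, C8, C2 and C7, and this ring stays intact through the step.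

Now the changes. With C1-C5 and C8-C9 broken, the saturated bridge comes away whole: C9-C5 rises to a double bond and leaves as ethene, `C=C`, with two hydrogens on each carbon. Inside the six-membered ring, C1-C10, C1-C7, C4-C8 and C8-C2 gain double-bond character, while C10-C4 and C2-C7, the two double bonds of the reactant, end as arene ring bonds. New in `CCC[c:1]1[cH:10][cH:4][cH:8][c:2](C#N)[c:7]1C#N` is the benzene ring, with propyl, cyano and cyano on three neighbouring positions, C1, C7 and C2, and hydrogens on C8, C4 and C10.

Both barriers are electronic energies in the gas phase, counted from the reactant at its lowest located minimum, on geometries from B3LYP-D3(BJ)/def2-SVP. At B3LYP-D3(BJ)/def2-SVP this step's barrier is 28.1 kcal/mol, at B3LYP-D3(BJ)/def2-TZVP 25.6 kcal/mol: a move by -2.5 kcal/mol. That move has a median of -2.5 kcal/mol in its class (78 steps computed alike) and runs from -2.8 kcal/mol to -2.1 kcal/mol in eight of ten: this step lies inside that span. A next step of this class computed alike: its barrier at B3LYP-D3(BJ)/def2-SVP plus the class's median, give or take 0.4 kcal/mol, is what to expect at B3LYP-D3(BJ)/def2-TZVP: it held in eight of ten or more of these steps. Tried on this step: 25.6 kcal/mol expected, 25.6 kcal/mol found at B3LYP-D3(BJ)/def2-TZVP: off by 0.0 kcal/mol, inside the allowance. This step's barrier is better taken from ωB97M-V/def2-TZVP, which on the same geometries gives 34.4 kcal/mol.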